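What sits at the reacting atoms can be read directly from the drawing: `Clc1ccc([N:7]=[N+:8]=[N-:6])cc1.C1[CH:9]=[CH:2]1>>Clc1ccc([N:7]2[N:8]=[N:6][C@H:2]3C[C@@H:9]23)cc1`. On the azide, N7 carries the aryl group, a benzene ring with a chlorine atom para to the carbon bonded to N7. N8, the central nitrogen, carries no substituent and bears the formal positive charge. N6, the terminal nitrogen, is bonded to N8 and to nothing else, and it bears the formal negative charge. The alkene partner is cyclopropene, a three-membered ring of carbon atoms. Its double bond joins C9 and C2. Each of these two carbons bears one hydrogen and is also bonded to the unlabelled methylene carbon that closes the ring. As drawn, C9 and C2 carry identical groups, so connectivity alone leaves them indistinguishable. The labels record which carbon meets which nitrogen. As drawn, from left to right, this step is a 1,3-dipolar cycloaddition of an azide to an alkene.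

Two bonds form in this step, N7-C9 and N6-C2. Each joins one end of the azide's chain of three nitrogens to one carbon of the alkene. In the same step, N7-N8 drops to a single bond and C9-C2 drops to a single bond. N6-N8 is drawn as a double bond on both sides of the arrow, while the formal charges on N8 and N6 are absent from the product as drawn. No atom leaves: the product holds every atom of both reactants. N7 ends up bonded to the aryl carbon, to N8 and to C9. C2 and C9 each carry a nitrogen, a hydrogen, the methylene carbon and each other, and the drawn product specifies the configuration at both. The three-membered ring survives in the product and shares C9-C2 with the new ring, which runs through N7, N8, N6, C2 and C9. At the saddle point, the reacting atoms form a ring of five atoms. The structures name the bonds that change. How far have N7-C9 and N6-C2 come at the saddle point, and where does that place this step among its kind?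

At B3LYP-D3(BJ)/def2-SVP in the gas phase: electronic energies, counted from the complex of the two partners; a bond's progress is the share made of its change in Wiberg bond order between the path's two ends. 13.9 kcal/mol up to the saddle point, -49.2 kcal/mol from end to end of the path. The saddle point in numbers: N7-C9 2.25 Å (bond order 0.24) and N6-C2 2.23 Å (bond order 0.28). On the mean the two forming bonds have come 25% of their way at the saddle point; the 434 steps of its class computed alike show a median of 35%, eight of ten between 26% and 39%: this step lies at the lower edge of that span, within a point of its end. Halved at the median of their reaction energies, -21.0 kcal/mol, these steps show a median of 34% at the saddle points of the more downhill half and of 37% in the other half: in this class the bonds have come less far at the saddle points of the more downhill steps; this step is of the more downhill half. Three classes, computed alike and ordered by their median reaction energies, each with that median and, behind it, the median of how far the bonds have come at its saddle points: 166 steps of the kind an intramolecular Diels-Alder reaction: -36.3 kcal/mol, 35%; this step's own class, 434 steps: -21.0 kcal/mol, 35%; 32 steps of the kind a [2+2] cycloreversion of a cyclobutanone to a ketene and an alkene: +22.7 kcal/mol, 52%. On a next step of this step's class allow for 9 points to either side of the class's median: eight of ten or more of its steps lie within that; less far the more downhill that next step is.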